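Student: When people quote "the barrier" of a step, what exactly are they quoting, and can one saddle point really carry several such numbers?

Tutor: Start with the ring of atoms in which the bonds change, and read it off the step as drawn: `C/[CH:1]=[N+:5](/C)[O-:8].FC(F)[C:9]1=[CH:2]CCC1>>C[C@H:1]1[N:5](C)[O:8][C@@H:2]2CCC[C@:9]12C(F)F`. As drawn, from left to right, this step is a 1,3-dipolar cycloaddition of a nitrone to an alkene. The ring that holds the reacting double bond sits under the dipole's middle atom, and the group on that ring's reacting carbon points away from that atom.

Five atoms make up the ring: C1, N5 and O8 from the first molecule, C2 and C9 from the second. C9 carries the difluoromethyl group, and C1 and N5 each carry a methyl group. C1-C9 forms, and O8-C2 forms. In the same step C1-N5 drops to a single bond, and C9-C2 drops to a single bond.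

Now your question can be put concretely. How high is the saddle point that these five atoms pass through? Counted from where? And what becomes of the number when the energy is computed another way, with the structures kept? Let us take these one at a time, and begin by fixing a convention.

The setting, unless another is named: electronic energy, ωB97M-V/def2-TZVP//B3LYP-D3(BJ)/def2-SVP, the gas phase, with a barrier measured from the separated molecules. Here the step faces an 18.9 kcal/mol barrier in electronic energy above the separated molecules at ωB97M-V/def2-TZVP//B3LYP-D3(BJ)/def2-SVP in the gas phase.

Next, the starting point of the count. Two partners offer two places to start, and from the complex that they form the same saddle point carries a 25.5 kcal/mol barrier in electronic energy above the complex of the two partners at ωB97M-V/def2-TZVP//B3LYP-D3(BJ)/def2-SVP in the gas phase.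

Now look at those two zeros at the level that produced the geometries. Counted from the complex of the two partners the barrier in electronic energy at B3LYP-D3(BJ)/def2-SVP in the gas phase is 9.5 kcal/mol higher than counted from the separated molecules. The depth of the complex is no sharp number here: in a double-zeta basis close partners borrow each other's basis functions, and that lowers both the complex and the transition state by a few kcal/mol against the separated molecules.

That settles the starting point, so let us turn to the level of theory. What does each level give for one fixed set of structures? Keeping the structures of the saddle point and of the minima on both sides as B3LYP-D3(BJ)/def2-SVP gave them, the barrier in electronic energy above the separated molecules in the gas phase is 11.8 kcal/mol at B3LYP-D3(BJ)/def2-SVP, 19.3 kcal/mol at B3LYP-D3(BJ)/def2-TZVP, 18.6 kcal/mol at ωB97X-D/6-311+G(d,p), 21.3 kcal/mol at ωB97X-D/def2-TZVP and 18.9 kcal/mol at ωB97M-V/def2-TZVP.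

Take the geometry's own level as the reference for each comparison. Set against B3LYP-D3(BJ)/def2-SVP, B3LYP-D3(BJ)/def2-TZVP//B3LYP-D3(BJ)/def2-SVP raises the barrier, counted from the separated molecules, by 7.5 kcal/mol; both barriers are in electronic energy in the gas phase. In the same way, set against B3LYP-D3(BJ)/def2-SVP, ωB97X-D/6-311+G(d,p)//B3LYP-D3(BJ)/def2-SVP raises the barrier, counted from the separated molecules, by 6.8 kcal/mol; both barriers are in electronic energy in the gas phase. Likewise, set against B3LYP-D3(BJ)/def2-SVP, ωB97X-D/def2-TZVP//B3LYP-D3(BJ)/def2-SVP raises the barrier, counted from the separated molecules, by 9.5 kcal/mol; both barriers are in electronic energy in the gas phase.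

One question remains: where does the step lead? The path shows a -23.3 kcal/mol reaction energy in electronic energy between the minima at the two ends of the path at ωB97M-V/def2-TZVP//B3LYP-D3(BJ)/def2-SVP in the gas phase. It also shows a -18.0 kcal/mol reaction energy in electronic energy between the minima at the two ends of the path at B3LYP-D3(BJ)/def2-SVP in the gas phase.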